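Start with what is drawn. In `[H]/[N:8]=[N:1]/[CH3:2]` the methyl carbon C2 sits on N1, N1 is double-bonded to N8, and N8 carries one hydrogen. The partner `[NH:4]=[CH2:5]` is as plain as an imine gets: a methylene end C5 double-bonded to N4, which bears one hydrogen. The product is `[CH3:5][NH:4][NH:8][N:1]=[CH2:2]`.

Reading from one side of the arrow to the other, two bonds form and one breaks. H2 leaves the methyl group, so C2-H2 breaks, and H2-C5 forms at the methylene end of the imine. N8-N4 forms and ties the two molecules into one chain. The rest is a reshuffle of the multiple bonds: C2-N1 rises to a double bond, N1-N8 drops to a single bond, and C5-N4 drops to a single bond. At the saddle point the reacting atoms form a ring of six atoms: C2, H2, C5, N4, N8 and N1.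

How high is the climb to that ring, and how does the figure depend on the level that is asked? A convention is needed before any energy: barriers are counted from the separated molecules; unless something else is named they are given in electronic energy, in the gas phase, at B3LYP-D3(BJ)/def2-SVP. The saddle point and the minima were optimised at that level, and the other levels are single points on those structures. On its own structures the calculation finds a barrier of 35.1 kcal/mol in electronic energy above the separated molecules at B3LYP-D3(BJ)/def2-SVP in the gas phase.

What does the next level say of the same structures? It returns a barrier of 42.0 kcal/mol in electronic energy above the separated molecules at M06-2X/def2-TZVP//B3LYP-D3(BJ)/def2-SVP in the gas phase. Against the starting level, going from B3LYP-D3(BJ)/def2-SVP to M06-2X/def2-TZVP//B3LYP-D3(BJ)/def2-SVP, in electronic energy in the gas phase, raises the barrier, counted from the separated molecules, by 6.9 kcal/mol.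

And the third level? Here the result is a barrier of 43.3 kcal/mol in electronic energy above the separated molecules at ωB97M-V/def2-TZVP//B3LYP-D3(BJ)/def2-SVP in the gas phase. Set against the geometry's own level, going from B3LYP-D3(BJ)/def2-SVP to ωB97M-V/def2-TZVP//B3LYP-D3(BJ)/def2-SVP, in electronic energy in the gas phase, raises the barrier, counted from the separated molecules, by 8.2 kcal/mol.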